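What barrier and what transition state belong to the reaction `C/[CH:6]=[N:8]\[N:3](N)[C:2]#N>>C[CH:6]([C:2]#N)/[N:8]=[N:3]/N`?

The forecaster could see the structures, the bonds that change, the level and the medium; it could see no number of the calculation. The structures themselves give a clear starting point. In the reactant, the cyano carbon C2 is bonded to N3. That nitrogen also bears an amino group and is joined to N8. N8 is double-bonded to C6, which carries a methyl group and one hydrogen. In the product, the cyano group stands on C6, and N8 and N3 are joined by a double bond, with the amino group still on N3. Four bonds are therefore involved. C6-C2 forms and N3-C2 breaks, while C6-N8 drops to a single bond and N3-N8 rises to a double bond.

The forecaster pictured C2 bonded in part to N3 and to C6 at once in a single bridged transition state. The forecaster judged the linear cyano carbon well suited to such a migration. The forecaster argued that the pi system of the cyano group could interact with the delocalised pi density of the framework. It reasoned that the amino group on N3 should feed lone-pair density into the nitrogen end and loosen N3-C2. The methyl group on C6 was thought to supply some electron release to the carbon end. The forecaster concluded that both effects should lower the cost of breaking a sturdy nitrogen-carbon bond. It guessed a single figure for the barrier on that reasoning. The forecaster reasoned that the two bonds at C2 should be of similar strength. It expected a central transition state with both partial bonds stretched. It reasoned that the smaller size of nitrogen should leave N3-C2 a little shorter than C6-C2.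

The answer begins with the energy profile. What follows is electronic energy at ωB97M-V/def2-TZVP on geometries from B3LYP-D3(BJ)/def2-SVP in the gas phase wherever nothing else is named, with each barrier counted from the minimum at the reactant end of the path. The path has a single stage. For the step as a whole the calculation returns a reaction energy of -20.3 kcal/mol in electronic energy between the minima at the two ends of the path at ωB97M-V/def2-TZVP//B3LYP-D3(BJ)/def2-SVP in the gas phase. The height of the saddle point comes next. On the geometries optimised at B3LYP-D3(BJ)/def2-SVP, the saddle point's and those of the minima on both sides, the barrier in electronic energy above the minimum at the reactant end of the path in the gas phase comes to 57.7 kcal/mol at B3LYP-D3(BJ)/def2-SVP, 62.4 kcal/mol at M06-2X/def2-TZVP and 60.5 kcal/mol at ωB97M-V/def2-TZVP. The blind forecast of 35.0 kcal/mol for the barrier in electronic energy above the minimum at the reactant end of the path at ωB97M-V/def2-TZVP//B3LYP-D3(BJ)/def2-SVP in the gas phase came out 25.5 kcal/mol too low.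

The geometry of the saddle point is the second part of the answer. The product end and the saddle point are the two geometries to compare for the carbon-carbon bond, with C6-C2 measuring 1.48 Å at the product end of the path and C6-C2 measuring 1.97 Å at the transition state. The forecast of 2.10 Å for C6-C2 came out 0.13 Å too long, which counts as a hit. For the carbon-nitrogen bond the comparison runs from the reactant end to the saddle point, with N3-C2 measuring 1.35 Å at the reactant end of the path and N3-C2 measuring 1.48 Å at the transition state. The forecast of 1.95 Å for N3-C2 came out 0.47 Å too long.

The last part concerns the electronic structure of the saddle point. The charges are IAO charges and the bond orders are of Wiberg's kind, in the IAO basis, at B3LYP-D3(BJ)/def2-SVP. The two bonds at the cyano carbon carry a bond order of 0.43 for C6-C2 at the transition state and a bond order of 0.88 for N3-C2. The two bonds of the chain carry a bond order of 1.42 for N3-N8 and a bond order of 1.27 for C6-N8. The cyano carbon has 0.19 e on C2 at the reactant end of the path and 0.09 e on C2 at the transition state. The nitrogen that bears the amino group has 0.00 e on N3 at the reactant end of the path and 0.15 e on N3 at the transition state. The methyl-bearing carbon has 0.02 e on C6 at the reactant end of the path and -0.09 e on C6 at the transition state. How far have the bonds come at the saddle point? C6-C2 stands at 42% of its change in bond order, and N3-C2 stands at 24% of its change in bond order. On average the two forming and breaking bonds stand at 33% of their change in bond order, with a synchronicity of 0.72 at the transition state. The blind forecast that the transition state would be central does not hold: the saddle point is early.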